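A: First sight of the structures: `NC1C[CH2:5][CH:8]1/[CH:1]=[CH:4]\O>>NC1C[CH2:5][CH:4](O)[CH:1]=[CH:8]1`. The forecaster thought at once of a thermally difficult carbon shift.

B: Before the difficulty, what must change as drawn?

A: C5-C8 breaks and C4-C5 forms, so the four-membered ring opens into a six-membered ring. C1-C8 rises to a double bond and C4-C1 drops to a single bond. The hydroxyl stays on C4, and the amino group stays on the ring carbon next to C8.

B: And what was the difficulty meant to be?

A: The suprafacial path with retention would be forbidden. The allowed alternatives would need inversion at the migrating carbon or an antarafacial sweep across the allyl fragment.

B: Would the substituents change that?

A: The forecaster reasoned that the hydroxyl on C4 would stabilize spin and charge in the allylic fragment. It thought the amino group would give weaker help at C8. Opening the four-membered ring should supply a large driving force, and part of it should show in the barrier. The forecaster concluded that the barrier would sit below that of the unsubstituted system.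

B: What shape was expected for the saddle point?

A: The forecaster pictured a stretched structure with diradical character spread over the allyl unit and the migrating carbon. It reasoned that C5 would sit roughly midway between its old and new partners. It expected the breaking bond to be somewhat less stretched than the forming bond, since bond formation would lag slightly. The forecaster concluded that both distances would be remote from either minimum, and that the transition state would be central.

B: Then to the calculation. Which convention carries its energies?

A: Energies are given in electronic energy at ωB97M-V/def2-TZVP//B3LYP-D3(BJ)/def2-SVP in the gas phase, unless something else is named, and a barrier is counted from the minimum at the reactant end of the path.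

B: How high is the climb?

A: In the calculation, keeping the structures of the saddle point and of the minima on both sides as B3LYP-D3(BJ)/def2-SVP gave them, the barrier in electronic energy above the minimum at the reactant end of the path in the gas phase is 92.2 kcal/mol at B3LYP-D3(BJ)/def2-SVP, 97.2 kcal/mol at M06-2X/def2-TZVP and 96.6 kcal/mol at ωB97M-V/def2-TZVP. The blind forecast of 38.0 kcal/mol for the barrier in electronic energy above the minimum at the reactant end of the path at ωB97M-V/def2-TZVP//B3LYP-D3(BJ)/def2-SVP in the gas phase was 58.6 kcal/mol too low.

B: And how do the two ends of the path compare?

A: They stand apart by a reaction energy of -13.9 kcal/mol in electronic energy between the minima at the two ends of the path at ωB97M-V/def2-TZVP//B3LYP-D3(BJ)/def2-SVP in the gas phase. The path has a single stage.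

B: Now the bond that breaks. What are its distances?

A: The computed path starts with C5-C8 at 1.56 Å at the reactant end of the path and passes through C5-C8 at 2.30 Å at the transition state. The forecast of 2.20 Å for C5-C8 was 0.10 Å too short, which counts as a hit.

B: And the bond that forms?

A: The new bond closes the path with C4-C5 at 1.54 Å at the product end of the path, and the way there passes through C4-C5 at 2.49 Å at the transition state. The forecast of 2.35 Å for C4-C5 was 0.14 Å too short, which counts as a hit.

B: Set the two side by side at the saddle point.

A: C4-C5 at the transition state, 2.49 Å, is longer than C5-C8, 2.30 Å.

B: What about the electrons on the way there?

A: By bond order is meant the Wiberg bond order in the IAO basis, by charge the IAO charge, at B3LYP-D3(BJ)/def2-SVP. The path opens with a charge of -0.24 e on C5 at the reactant end of the path and reaches a charge of -0.49 e on C5 at the transition state. Next to it, the path opens with a charge of -0.11 e on C8 at the reactant end of the path and reaches a charge of -0.01 e on C8 at the transition state. At the hydroxyl end, the path opens with a charge of 0.08 e on C4 at the reactant end of the path and reaches a charge of 0.25 e on C4 at the transition state.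

B: How far have the bonds come at the saddle point?

A: The structure shows C5-C8 with a bond order of 0.28 and C4-C5 with a bond order of 0.25. The pair that meets at C1 shows C1-C8 with a bond order of 1.39 and C4-C1 with a bond order of 1.07. C5-C8 has made 72% of its change in bond order, and C4-C5 has made 24% of its change in bond order. At the transition state, C5-C8 is further along than C4-C5. On average the two forming and breaking bonds stand at 48% of their change in bond order at the transition state.

B: And its place along the path?

A: The blind forecast that the transition state would be central holds: the saddle point is central.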